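At the reactant end of the path two separate molecules lie side by side. One is `Cl[C:4]#[N+:5][O-:1]`, a linear chain in which a chlorine sits on C4, C4 is drawn with a triple bond to N5, and N5 carries the formal positive charge next to the negatively charged O1. The other is `CC/[CH:7]=[CH:9]/C=O`, where C7 bears the ethyl group, C9 bears the aldehyde group, and a double bond joins the two carbons.

The product is `CC[C@@H:7]1[C:4](Cl)=[N:5][O:1][C@H:9]1C=O`. Reading the two ends against each other shows what has to happen. C4-C7 forms and O1-C9 forms, so a ring closes. In the drawn product that ring holds five members: C7, C4, N5, O1 and C9. C4-N5 drops to a double bond. C7-C9 drops to a single bond. The chlorine stays on C4, the ethyl group on C7 and the aldehyde group on C9.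

Several things are open. Where on the way does the top of the energy profile lie, and how high is it? Do the two new bonds close in one go or one after the other? And how do the two contacts stand at the middle of the path and close to its end?

Two conventions are needed to follow the path. For the energies, what follows is electronic energy at B3LYP-D3(BJ)/def2-SVP in the gas phase wherever nothing else is named, with each barrier counted from the complex of the two partners. For the bonds, by bond order is meant the Wiberg bond order in the IAO basis.

The question of the summit comes up as soon as the reacting atoms are arranged as a ring of five atoms, with the aldehyde carbonyl group s-cis to the reacting C7-C9 double bond. In the calculation the transition state comes at 25% of the stretch of the path in which the bonds change.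

How high is that summit? The climb comes out as a barrier of 7.8 kcal/mol in electronic energy above the complex of the two partners at B3LYP-D3(BJ)/def2-SVP in the gas phase. On the same geometries, a second functional returns a barrier of 11.7 kcal/mol in electronic energy above the complex of the two partners at ωB97M-V/def2-TZVP//B3LYP-D3(BJ)/def2-SVP in the gas phase.

Beyond the summit, the thing to watch is the pair of new contacts, the carbon-carbon one at the chlorine-bearing end of the chain and the carbon-oxygen one at the other end. Around the middle of the way, at 51% of the stretch of the path in which the bonds change the electronic energy at B3LYP-D3(BJ)/def2-SVP in the gas phase is 0.6 kcal/mol below the complex of the two partners, with C4-C7 at 1.86 Å (bond order 0.67), O1-C9 at 2.25 Å (0.40).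

Those two contacts have each their own length and their own bond order there, which raises the question of sequence. Is there an order in which the two bonds change? The computed path settles it: along the path C4-C7 changes before O1-C9.

Does that sequence leave a resting place between the two closures, or is the passage unbroken? According to the computed profile, the path runs in one stage.

What remains is to look at the ring when it is all but closed. There the points of interest are the lengths of the two ring bonds that did not exist at the start, and the energy of the molecule relative to the starting complex. Close to the product end, at 97% of the stretch of the path in which the bonds change the electronic energy at B3LYP-D3(BJ)/def2-SVP in the gas phase is 34.7 kcal/mol below the complex of the two partners, with C4-C7 at 1.54 Å (bond order 0.96), O1-C9 at 1.62 Å (0.82).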